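Let's start with the two bonds that have to form in `COC(=O)[c:2]1o[cH:7][cH:3][cH:5]1.Fc1cc(F)cc([CH:4]=[O:9])c1>>COC(=O)[C@:2]12O[C@H:7]([CH:3]=[CH:5]1)[O:9][C@H:4]2c1cc(F)cc(F)c1`: C2-C4 and C7-O9. Which bond is drawn as breaking? None is. The rest of the change is a shift of double bonds. C4-O9 drops to a single bond. C2-C5 drops to a single bond, C3-C7 drops to a single bond, and C5-C3 rises to a double bond. The step drawn here, read from left to right, is a hetero-Diels-Alder reaction of a diene with a heterodienophile.

Now read the partners. The five-membered ring carries the ester group on C2, and C7 is the other carbon bonded to the ring oxygen. C4 is the aldehyde carbon, and it stays attached to the ring with the two fluorine atoms. In the product, C2 is bonded to the ester group, the ring oxygen, C5 and C4. C7 is bonded to the ring oxygen, C3, O9 and its hydrogen. At the saddle point the reacting atoms form a ring of six atoms, and the shape is exo.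

You find that saddle point, and the minima on both sides, optimised at B3LYP-D3(BJ)/def2-SVP; every other level here is a single point on those geometries. So two questions are open. How high is the barrier? How far does the number differ from level to level? Here the level is B3LYP-D3(BJ)/def2-SVP in the gas phase, energies are told in electronic energy and a barrier is measured from the separated molecules, save where something else is named.

What does the dispersion term do? At B3LYP-D3(BJ)/def2-SVP, in electronic energy, the D3(BJ) dispersion term lowers the barrier, counted from the separated molecules, by 11.3 kcal/mol. Now change the basis set alone: going from B3LYP-D3(BJ)/def2-SVP to B3LYP-D3(BJ)/def2-TZVP//B3LYP-D3(BJ)/def2-SVP, in electronic energy in the gas phase, raises the barrier, counted from the separated molecules, by 4.6 kcal/mol. Next, you change both functional and basis set: going from B3LYP-D3(BJ)/def2-SVP to M06-2X/6-311+G(d,p)//B3LYP-D3(BJ)/def2-SVP, in electronic energy in the gas phase, moves the barrier, counted from the separated molecules, by 1.0 kcal/mol: the two values count as about the same. Keep that functional and take the other basis set: going from B3LYP-D3(BJ)/def2-SVP to M06-2X/def2-TZVP//B3LYP-D3(BJ)/def2-SVP, in electronic energy in the gas phase, raises the barrier, counted from the separated molecules, by 1.1 kcal/mol. One further level remains: going from B3LYP-D3(BJ)/def2-SVP to ωB97X-D/6-311+G(d,p)//B3LYP-D3(BJ)/def2-SVP, in electronic energy in the gas phase, raises the barrier, counted from the separated molecules, by 2.3 kcal/mol.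

So what are the barriers themselves? Take them in the same order of levels. The calculation opens with a barrier that comes to 22.6 kcal/mol above the separated molecules, in electronic energy at B3LYP-D3(BJ)/def2-SVP in the gas phase. Next in line stands a barrier that comes to 33.9 kcal/mol above the separated molecules, in electronic energy at B3LYP/def2-SVP//B3LYP-D3(BJ)/def2-SVP in the gas phase. With the change of basis set you read a barrier that comes to 27.2 kcal/mol above the separated molecules, in electronic energy at B3LYP-D3(BJ)/def2-TZVP//B3LYP-D3(BJ)/def2-SVP in the gas phase. Then comes a barrier that comes to 21.6 kcal/mol above the separated molecules, in electronic energy at M06-2X/6-311+G(d,p)//B3LYP-D3(BJ)/def2-SVP in the gas phase. Beside it stands a barrier that comes to 23.7 kcal/mol above the separated molecules, in electronic energy at M06-2X/def2-TZVP//B3LYP-D3(BJ)/def2-SVP in the gas phase. The series closes with a barrier that comes to 24.9 kcal/mol above the separated molecules, in electronic energy at ωB97X-D/6-311+G(d,p)//B3LYP-D3(BJ)/def2-SVP in the gas phase.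

And the two ends of the step, how do they lie relative to each other? Go through the levels once again. You begin with a 10.8 kcal/mol reaction energy between the separate, relaxed molecules of the two sides, in electronic energy at B3LYP-D3(BJ)/def2-SVP in the gas phase. Then you meet a 21.5 kcal/mol reaction energy between the separate, relaxed molecules of the two sides, in electronic energy at B3LYP/def2-SVP//B3LYP-D3(BJ)/def2-SVP in the gas phase. The next entry is a 15.6 kcal/mol reaction energy between the separate, relaxed molecules of the two sides, in electronic energy at B3LYP-D3(BJ)/def2-TZVP//B3LYP-D3(BJ)/def2-SVP in the gas phase. The two remaining pairs of names start with a 5.1 kcal/mol reaction energy between the separate, relaxed molecules of the two sides, in electronic energy at M06-2X/6-311+G(d,p)//B3LYP-D3(BJ)/def2-SVP in the gas phase. Its partner on the other basis set has a 7.1 kcal/mol reaction energy between the separate, relaxed molecules of the two sides, in electronic energy at M06-2X/def2-TZVP//B3LYP-D3(BJ)/def2-SVP in the gas phase. Your final entry is a 7.8 kcal/mol reaction energy between the separate, relaxed molecules of the two sides, in electronic energy at ωB97X-D/6-311+G(d,p)//B3LYP-D3(BJ)/def2-SVP in the gas phase.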